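In `C[C:1](=[O:2])[C@H:4]([SiH3:6])c1ccncc1` and `C[C:1](=[O:2])[C@H:4]([SiH3:6])C(F)(F)F` a carbonyl carbon, C1, carries a methyl group and a double bond to O2, and it is joined to C4. C4 bears a hydrogen, a silyl group through Si6, and one other group. That other group is the sole difference: a 4-pyridyl ring in one member, a trifluoromethyl group in the other.

What happens to these atoms? The step is drawn as `C[C:1](=[O:2])[C@@H:4](c1ccncc1)[SiH3:6]>>C/[C:1]([O:2][SiH3:6])=[CH:4]\c1ccncc1` for the 4-pyridyl member and as `C[C:1](=[O:2])[C@@H:4](C(F)(F)F)[SiH3:6]>>C/[C:1]([O:2][SiH3:6])=[CH:4]\C(F)(F)F` for the trifluoromethyl member. Silicon moves from C4 to O2: Si6-O2 forms and Si6-C4 breaks. C1-O2 drops to a single bond and C4-C1 rises to a double bond. The varied group therefore sits directly on an atom that gives up a bond.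

What might that group do to the barrier? The forecaster reasoned that negative charge would build on C4 during the departure of silicon. It reasoned that the group on C4 would control the barrier through its ability to stabilize that charge. The forecaster thought that a flattening C4 could overlap with the 4-pyridyl ring and pass the charge to the ring nitrogen. The forecaster argued that the trifluoromethyl group could stabilize the charge only inductively. It concluded that conjugation should outweigh induction. It expected the lower barrier for the 4-pyridyl member and named a size for the gap.

Barriers are counted from the reactant at its lowest located minimum; unless something else is named they are given in electronic energy, in the gas phase, at ωB97M-V/def2-TZVP//B3LYP-D3(BJ)/def2-SVP. The blind forecast that the 4-pyridyl member would have the lower barrier holds: the barrier in electronic energy above the reactant at its lowest located minimum at ωB97M-V/def2-TZVP//B3LYP-D3(BJ)/def2-SVP in the gas phase for the 4-pyridyl member, 23.7 kcal/mol, is lower than that for the trifluoromethyl member, 25.1 kcal/mol. Concerning the size of the gap, the blind forecast of 3.0 kcal/mol for the gap by which the 4-pyridyl member would lie below the other, both barriers taken in electronic energy above the reactant at its lowest located minimum at ωB97M-V/def2-TZVP//B3LYP-D3(BJ)/def2-SVP in the gas phase, came out 1.6 kcal/mol too large, which counts as a hit. From one member to the other, the barrier in electronic energy above the reactant at its lowest located minimum at ωB97M-V/def2-TZVP//B3LYP-D3(BJ)/def2-SVP in the gas phase of the trifluoromethyl member lies 1.4 kcal/mol above that of the 4-pyridyl member.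

The transition states come next. By bond order is meant the Wiberg bond order in the IAO basis, at B3LYP-D3(BJ)/def2-SVP. Where on the path does each saddle point stand? The transition state is central in both members.

The varied group sits on C4, one end of Si6-C4. Si6-O2 lies at the other side of the moving silicon. How do these two bonds compare? At the transition state of the 4-pyridyl member, Si6-C4 and Si6-O2 are about equally far along. Across the pair, the two members are about the same in the mean share of their change in bond order that the two forming and breaking bonds have made, the share of its change in bond order that Si6-O2 has made, the share of its change in bond order that Si6-C4 has made and the synchronicity, all at the transition state.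

Where does the step end? The products are `C/[C:1](=[CH:4]\c1ccncc1)[O:2][SiH3:6]` and `C/[C:1](=[CH:4]\C(F)(F)F)[O:2][SiH3:6]`, each with silicon on O2 and a double bond between C4 and C1. For the step as a whole, the reaction energy in electronic energy between the separate, relaxed molecules of the two sides at ωB97M-V/def2-TZVP//B3LYP-D3(BJ)/def2-SVP in the gas phase for the 4-pyridyl member, -9.7 kcal/mol, and that for the trifluoromethyl member, -9.4 kcal/mol, are about the same.

How far does the effect depend on the level of theory? With the energies taken from the level used for the geometries, the barrier in electronic energy above the reactant at its lowest located minimum at B3LYP-D3(BJ)/def2-SVP in the gas phase for the trifluoromethyl member, 28.1 kcal/mol, is higher than that for the 4-pyridyl member, 26.4 kcal/mol.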